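`[OH+]=C([C:3](F)=[CH2:4])[C:5](Cl)=[CH2:1]`

Fluorine sits on C3 and chlorine on C5 in `[OH+]=C([C:3](F)=[CH2:4])[C:5](Cl)=[CH2:1]>>OC1=[C:5](Cl)[CH2:1][CH2:4][C+:3]1F`, and each of these two carbons is joined directly to the carbonyl carbon of the protonated ketone. As drawn, from left to right, this step is a Nazarov cyclisation.

The reactant is a cation. Its formal positive charge stands on the oxygen, which carries one hydrogen and is double-bonded to the carbonyl carbon. Two alkenyl arms leave that carbon. On one side, C3 carries the fluorine and is double-bonded to the methylene end C4. On the other side, C5 carries the chlorine and is double-bonded to the methylene end C1. C4 and C1 each bear two hydrogens and no other substituent, so each halogen stands on the neighbour of a methylene end and neither stands on an end itself.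

The two methylene ends are the carbons that join: the new bond C4-C1 forms. C4-C3 drops to a single bond, and C5-C1 drops to a single bond. No atom leaves, and the oxygen keeps its hydrogen.

The product holds a five-membered carbocycle made of C1, C3, C4, C5 and the old carbonyl carbon. That carbon now bears a hydroxyl group and a double bond to C5, which still carries the chlorine. C1 and C4 are now ring methylene groups, and C3 bears the fluorine and the formal positive charge.

Barriers from the reactant at its lowest located minimum, in electronic energy, in the gas phase, on geometries optimised at B3LYP-D3(BJ)/def2-SVP. This step's barrier is 20.1 kcal/mol at B3LYP/def2-SVP and 19.1 kcal/mol at B3LYP-D3(BJ)/def2-SVP: it moves by -1.0 kcal/mol. The class's own record, 130 steps computed alike: a median move of -1.5 kcal/mol, eight of ten from -2.3 kcal/mol to -0.6 kcal/mol: this step lies inside that span. The barrier at B3LYP/def2-SVP with the class's median added came within 0.9 kcal/mol of the barrier at B3LYP-D3(BJ)/def2-SVP in eight of ten or more of these steps: allow for as much on a next step of the class. For this step the sum is 18.6 kcal/mol and the barrier at B3LYP-D3(BJ)/def2-SVP 19.1 kcal/mol: 0.5 kcal/mol apart, within the allowance; with nothing added the two barriers lie 1.0 kcal/mol apart; this step is itself among the 130 steps counted.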